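Student: What happens in this step, `C=C[C:5]#[N+:8][O-:4].CSC1=CC(=O)[CH:2]=[CH:6]C1=O>>C=C[C:5]1=[N:8][O:4][C@@H:6]2C(=O)C(SC)=CC(=O)[C@H:2]12`, and how high is its barrier?

Tutor: Start with the frontier orbitals, and with names for the two molecules: partner A is `C=C[C:5]#[N+:8][O-:4]`, which bears O4, C5 and N8, and partner B is `CSC1=CC(=O)[CH:2]=[CH:6]C1=O`, which bears C2 and C6. Partner A has the HOMO of partner A at -6.8 eV at B3LYP-D3(BJ)/def2-SVP and the LUMO of partner A at -1.6 eV at B3LYP-D3(BJ)/def2-SVP. Partner B has the HOMO of partner B at -6.7 eV at B3LYP-D3(BJ)/def2-SVP and the LUMO of partner B at -3.5 eV at B3LYP-D3(BJ)/def2-SVP. Which pairing of a filled with an empty orbital lies closer? The gap from the HOMO of partner B to the LUMO of partner A at B3LYP-D3(BJ)/def2-SVP, 5.1 eV, is larger than the gap from the HOMO of partner A to the LUMO of partner B at B3LYP-D3(BJ)/def2-SVP, 3.2 eV.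

The step drawn here, read from left to right, is a 1,3-dipolar cycloaddition of a nitrile oxide to an alkene.

Now look at the drawing itself. In partner A, C5 carries a vinyl group and is triply bonded to N8, which holds O4. In partner B, a six-membered ring with two carbonyl groups, C2 and C6 share a ring double bond. Each of these two atoms has a carbonyl carbon as its neighbour, and the methylthio group sits on the ring's other double bond. Two bonds form, C5-C2 and O4-C6, and a new five-membered ring closes onto the six-membered one. C2-C6 drops to a single bond, and the triple bond C5-N8 becomes a double bond.

That leaves several open questions. How long are the new bonds at the saddle point, and how far have they come? Which partner gives up charge? What does the bending cost, and how high is the climb?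

The optimised saddle point has C5-C2 at 2.13 Å and O4-C6 at 2.28 Å at the transition state. The product end has C5-C2 measuring 1.53 Å at the product end of the path and O4-C6 measuring 1.46 Å.

A word on terms: the charges are IAO charges and the bond orders are of Wiberg's kind, in the IAO basis, at B3LYP-D3(BJ)/def2-SVP. C5-C2 has covered 34% of the way to its product bond order at the transition state, and O4-C6 has covered 25% of the way to its product bond order. The two forming bonds have made 30% of their change in bond order on average, and the transition state is early. The bonds present from the start show a bond order of 2.02 for C5-N8 at the transition state, a bond order of 1.51 for C2-C6 and a bond order of 1.42 for N8-O4. The path has a single stage.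

Which way does charge move on reaching this point? Partner A has given up 0.07 e of charge at the transition state, and partner B has taken up 0.07 e of charge at the transition state.

Now to the energies: energies are given in free energy (low modes after Grimme, 1 atm) at ωB97M-V/def2-TZVP//B3LYP-D3(BJ)/def2-SVP in the gas phase and a barrier is counted from the complex of the two partners, unless something else is named. Which partner pays for the bending? The electronic distortion energy of partner A at B3LYP-D3(BJ)/def2-SVP in the gas phase, 19.9 kcal/mol, is larger than that of partner B, 4.9 kcal/mol. Against that stands an electronic interaction energy of -20.9 kcal/mol between the two distorted partners at the transition state at B3LYP-D3(BJ)/def2-SVP in the gas phase.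

How high is the climb, then? The calculation puts it at a 17.7 kcal/mol barrier at ωB97M-V/def2-TZVP//B3LYP-D3(BJ)/def2-SVP in the gas phase, in free energy (low modes after Grimme, 1 atm), above the complex of the two partners. And where does the step end? The path closes with a reaction energy of -29.2 kcal/mol at ωB97M-V/def2-TZVP//B3LYP-D3(BJ)/def2-SVP in the gas phase, in free energy (low modes after Grimme, 1 atm), between the minima at the two ends of the path.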